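`CCC[C:4](=O)[O:5]/[C:7](C)=[CH:3]\[C:8](C(F)(F)F)=[O:9]`

One bond forms and one breaks at the acyl carbon: O9-C4 forms and O5-C4 breaks, and with that C4 passes from oxygen O5 to oxygen O9. The reactant, `CCC[C:4](=O)[O:5]/[C:7](C)=[CH:3]\[C:8](C(F)(F)F)=[O:9]`, is a butanoate ester. C4 is its ester carbonyl carbon; it bears a propyl chain and a doubly bonded oxygen, and it is singly bonded to O5. O5 sits on C7, an alkene carbon that carries a methyl group. C3 is the other alkene carbon; it bears one hydrogen and links C7 to C8. C8 is a ketone carbonyl carbon, it carries a trifluoromethyl group, and O9 is its oxygen. The atoms O5, C7, C3, C8 and O9 thus make up an open chain between the two oxygens, and the butanoyl group stands on one end of it. The four bonds of that chain change order in the same step: C7-O5 rises to a double bond, C3-C7 drops to a single bond, C8-C3 rises to a double bond, and O9-C8 drops to a single bond. The product, `CCC[C:4](=O)[O:9]/[C:8](C(F)(F)F)=[CH:3]\[C:7](C)=[O:5]`, is again a butanoate ester, now on the other end of the chain. The butanoyl group, with its propyl chain and carbonyl oxygen unchanged, stands on O9. O9 sits on C8, which keeps its trifluoromethyl group and is now an alkene carbon. C3 keeps its hydrogen and still links C8 to C7. C7 keeps its methyl group and is now a ketone carbonyl carbon, with O5 as its oxygen. The two ends of the chain have traded roles: the trifluoromethyl group has moved from the ketone end to the ester end, and the methyl group from the ester end to the ketone end.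

This reaction's class has a card, which rests on 35 reactions of our own computing; each is, as drawn, a 1,5-shift of an acyl group between the two oxygens of an enol ester of a 1,3-dicarbonyl compound, and has a path that joins its two ends; all of them start from an enol formate, acetate or other ester formed at the acetyl group of a 1,3-diketone, or an enol acetate formed at the formyl group of a 3-oxoaldehyde, and have 14 to 23 non-hydrogen atoms in all; the same holds of this reaction, which is not one of them. At ωB97M-V/def2-TZVP//B3LYP-D3(BJ)/def2-SVP in the gas phase, all energies are electronic; a barrier counts from the minimum at the reactant end of the path. The card's barriers have a median of 14.5 kcal/mol, which is the card's estimate for this reaction; eight of ten lie between 12.4 kcal/mol and 16.6 kcal/mol. With each member left out in turn, the median of the others misses its barrier by 1.1 kcal/mol on the mean and comes within two kcal/mol for 77% of them. For this reaction the calculation gives a barrier of 14.5 kcal/mol. That lies inside the span of the card's middle eight tenths. The estimate came out exactly right, to the tenth; the card's mean error is 1.1 kcal/mol. At the saddle point, for O9-C4 the card's middle eight tenths run from 1.67 Å to 1.78 Å; the median of all, 1.75 Å, is the estimate; the calculated length, 1.81 Å, lies 0.06 Å from it; for O5-C4 the card's middle eight tenths run from 1.68 Å to 1.80 Å; the median of all, 1.76 Å, is the estimate; the calculated length, 1.79 Å, lies 0.03 Å from it. Judged by how far the bond changes have come, the transition state is central.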